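Start with what the drawing shows: `CC(C)C[C@@H:6]1[C:2](C)=[CH:9][C:4]1=O>>CC(C)C/[CH:6]=[C:2](\C)[CH:9]=[C:4]=O`. In the four-membered ring of the ketone, C6 carries a hydrogen and the isobutyl chain, C2 carries the methyl group, C9 carries a hydrogen, and C4 is the carbonyl carbon. C2 and C9 are joined by the ring double bond, and C4 and C6 by a single bond that lies between the carbonyl carbon and the carbon with the chain. On the right-hand side of the drawing the ring is gone: C4-C6 breaks, C4-C9 rises to a double bond, C2-C6 rises to a double bond, and C9-C2 drops to a single bond. The carbonyl carbon now stands between two double bonds, one of them to oxygen, and the isobutyl chain and the methyl group stand on the two ends of the new carbon-carbon double bond.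

As drawn, from left to right, this step is an electrocyclic ring opening of a cyclobutenone to a vinylketene.

For someone planning to carry this ring through a synthesis, the open questions are plain. How high is the barrier? Do the two sides lie close in energy, and on which side does the balance fall? And how far does each of those numbers depend on the level chosen?

The saddle point and the minima on both sides were optimised at B3LYP-D3(BJ)/def2-SVP, and each other level below is a single point on those geometries. For the numbers, what follows is electronic energy at B3LYP-D3(BJ)/def2-SVP in the gas phase wherever nothing else is named, with each barrier counted from the reactant at its lowest located minimum. The step has to pass a 25.8 kcal/mol barrier in electronic energy above the reactant at its lowest located minimum at B3LYP-D3(BJ)/def2-SVP in the gas phase. For the ring and the open product, the calculation finds a reaction energy of -1.2 kcal/mol in electronic energy between the separate, relaxed molecules of the two sides at B3LYP-D3(BJ)/def2-SVP in the gas phase.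

Now the single points, one name after another. The next level gives the step a 27.0 kcal/mol barrier in electronic energy above the reactant at its lowest located minimum at M06-2X/6-311+G(d,p)//B3LYP-D3(BJ)/def2-SVP in the gas phase. For the same ring and open product, the calculation has a reaction energy of -1.4 kcal/mol in electronic energy between the separate, relaxed molecules of the two sides at M06-2X/6-311+G(d,p)//B3LYP-D3(BJ)/def2-SVP in the gas phase. Set against B3LYP-D3(BJ)/def2-SVP, M06-2X/6-311+G(d,p)//B3LYP-D3(BJ)/def2-SVP raises the barrier, counted from the reactant at its lowest located minimum, by 1.2 kcal/mol, both in electronic energy in the gas phase.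

A further single point brings a 26.1 kcal/mol barrier in electronic energy above the reactant at its lowest located minimum at PBE0-D3(BJ)/def2-TZVP//B3LYP-D3(BJ)/def2-SVP in the gas phase. Its counterpart for the two sides of the step is a reaction energy of 0.7 kcal/mol in electronic energy between the separate, relaxed molecules of the two sides at PBE0-D3(BJ)/def2-TZVP//B3LYP-D3(BJ)/def2-SVP in the gas phase. Set against B3LYP-D3(BJ)/def2-SVP, PBE0-D3(BJ)/def2-TZVP//B3LYP-D3(BJ)/def2-SVP moves the barrier, counted from the reactant at its lowest located minimum, by 0.3 kcal/mol, which counts as about the same, both in electronic energy in the gas phase.

The last two levels carry one name and differ in basis set. With the first of these, the step has a 28.4 kcal/mol barrier in electronic energy above the reactant at its lowest located minimum at ωB97X-D/6-311+G(d,p)//B3LYP-D3(BJ)/def2-SVP in the gas phase. The ring and the open product then come out with a reaction energy of 1.4 kcal/mol in electronic energy between the separate, relaxed molecules of the two sides at ωB97X-D/6-311+G(d,p)//B3LYP-D3(BJ)/def2-SVP in the gas phase. Set against B3LYP-D3(BJ)/def2-SVP, ωB97X-D/6-311+G(d,p)//B3LYP-D3(BJ)/def2-SVP raises the barrier, counted from the reactant at its lowest located minimum, by 2.6 kcal/mol, both in electronic energy in the gas phase.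

With the second, the saddle point carries a 30.2 kcal/mol barrier in electronic energy above the reactant at its lowest located minimum at ωB97X-D/def2-SVP//B3LYP-D3(BJ)/def2-SVP in the gas phase. Ring and open product stand at a reaction energy of 3.5 kcal/mol in electronic energy between the separate, relaxed molecules of the two sides at ωB97X-D/def2-SVP//B3LYP-D3(BJ)/def2-SVP in the gas phase. Set against B3LYP-D3(BJ)/def2-SVP, ωB97X-D/def2-SVP//B3LYP-D3(BJ)/def2-SVP raises the barrier, counted from the reactant at its lowest located minimum, by 4.4 kcal/mol, both in electronic energy in the gas phase.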